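Groups on the reacting atoms, straight off the drawing: `COC/[CH:7]=[CH:3]/[CH2:9][B:2](OC)OC>>COC[C@H:7]([CH:3]=[CH2:9])[B:2](OC)OC`. On the left, C7 carries a methoxymethyl group and one hydrogen, and it is doubly bonded to C3. C3 carries one hydrogen, and its two carbon neighbours are C7 and C9. C9 is a methylene carbon whose remaining bond goes to B2. B2 has three neighbours: C9 and the oxygens of two methoxy groups. The whole molecule is an open chain, with the boron atom at one end of the three-carbon unit C7, C3, C9 and the methoxymethyl group at the other. The double bond between C7 and C3 is drawn trans. As drawn, from left to right, this step is a 1,3-borotropic shift of an allylboron compound.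

Four bonds change, all of them among B2, C7, C3 and C9. B2-C9 breaks and B2-C7 forms as a new bond, so the boron atom moves to the opposite end of the three-carbon unit. C9-C3 rises to a double bond, and C3-C7 drops to a single bond. The methoxymethyl group stays on C7 and both methoxy groups stay on B2, and none of their bonds is among the four. Every hydrogen stays on its carbon and nothing enters or leaves, so reactant and product are isomers. New in the product are the bond from boron to C7 and a terminal vinyl group made of C3 and C9, with C9 as its methylene end. C7 now bears B2, the methoxymethyl group, C3 and one hydrogen, which makes it a stereocentre, drawn as one configuration.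

Both barriers are electronic energies in the gas phase, counted from the reactant at its lowest located minimum, on geometries from B3LYP-D3(BJ)/def2-SVP. The barrier of this step: 41.5 kcal/mol at B3LYP-D3(BJ)/def2-SVP; 45.0 kcal/mol at B3LYP-D3(BJ)/def2-TZVP; the move, +3.5 kcal/mol. Of its class 131 steps are computed alike: for them that move has a median of +2.1 kcal/mol, and eight of ten lie between +1.6 kcal/mol and +3.0 kcal/mol: this step lies over the upper end of that span. Add the class's median to a barrier at B3LYP-D3(BJ)/def2-SVP: in eight of ten or more of these steps the sum lay within 0.9 kcal/mol of the barrier at B3LYP-D3(BJ)/def2-TZVP; on a next step of the class allow for as much. This step's own sum, 43.6 kcal/mol, misses its barrier at B3LYP-D3(BJ)/def2-TZVP by 1.4 kcal/mol: more than the allowance; with nothing added the two barriers lie 3.5 kcal/mol apart; this step is itself among the 131 steps counted.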